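Notes to self. Bonds to make and break in `C[Si](C)(C)[C:4]1=[C:2](C)[CH2:1][N:3]=[N:5][CH2:8]1>>C[Si](C)(C)[C:4]([C:2](C)=[CH2:1])=[CH2:8].[N:5]#[N:3]`: C8-N5 and C1-N3 break, and those are the two bonds lost outright. No two atoms that stand apart in the reactant end up joined, so what gets made is bond order on links already there. C8-C4 rises to a double bond, C2-C1 rises to a double bond, N3-N5 rises to a triple bond, and C4-C2 drops to a single bond. Quick bookkeeping: two single bonds gone plus one unit lost at C4-C2 make three units lost, and three links gain one unit each, so the count closes.

Now the reactant as drawn. It is a six-membered ring, walked as C1, C2, C4, C8, N5, N3 and back to C1. C2 and C4 carry the carbon-carbon double bond, N3 and N5 carry the nitrogen-nitrogen double bond, and C1 and C8 are the two methylene carbons between them. The methyl group stands on C2, the trimethylsilyl group on C4, and both stay on those atoms in the product. Each bond to be cut joins a methylene carbon to a nitrogen, but the two are different bonds: C1 has the methyl-bearing carbon beside it, C8 the silyl-bearing one.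

So the ring opens at two places and gives two fragments. N3 and N5 leave as dinitrogen, and the four carbons stay as an open chain, C1, C2, C4, C8, a diene with methylene ends and both substituents on its inner carbons. One saddle point lies between the ring and these two products. How high is it?

Energies are electronic, at B3LYP-D3(BJ)/def2-SVP; the barrier is counted from the minimum at the reactant end of the path; each number in a solvent rests on single points at the gas-phase geometries and is set against the gas phase; 0.5 kcal/mol or less counts as about the same. For this step, the calculation gives a barrier of 12.1 kcal/mol in the gas phase. For acetonitrile, the conductor-like model raises the barrier by 2.4 kcal/mol; SMD raises it by 3.3 kcal/mol. For toluene, the conductor-like model raises the barrier by 1.3 kcal/mol; SMD raises it by 1.9 kcal/mol. In the conductor-like model the barrier comes out 1.1 kcal/mol higher in acetonitrile than in toluene. Charges are IAO charges. The labelled atoms are the four carbons C1, C2, C4 and C8 and the two nitrogens N3 and N5 as drawn: C8-N5 and C1-N3 break, C8-C4 and C2-C1 rise to double bonds, N3-N5 rises to a triple bond, and C4-C2 drops to a single bond. At the transition state the labelled atoms bear about as much charge, signs aside, as at the reactant end of the path. In every 100 steps computed alike whose labelled atoms bear about as much charge, signs aside, at the transition state, acetonitrile in the conductor-like model lowers the barrier in 51, raises it in 16 and leaves it about the same in 33: this step belongs to the 16 with the higher barrier; in SMD acetonitrile raises this step's barrier.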